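What does this step cost? Here it is as drawn, with the labels I will use: `c1cc(NC(=O)OC[C:9]2[CH2:3]N(C)CC[CH:5]=2)cc(Cl)c1.c1c2c(C(=O)[N:6]([O:8])C2=O)ccc1>>N(C(=O)OC[C:9]1=[CH:5]CCN(C)[CH:3]1)c1cccc(Cl)c1.c12c(cccc2)C([N:6]([OH:8])C1=O)=O`.

In kind, the step is a hydrogen atom transfer to the phthalimide N-oxyl radical.

Now the drawing itself. C3-H3 breaks and H3-O8 forms. The substrate's ring has six atoms, and its nitrogen bears a methyl group. C3 is a ring carbon with two hydrogens, bonded to that ring nitrogen and to C9, and H3 is the hydrogen that leaves. C9 has a double bond to C5 and carries the side chain, a methylene group joined through oxygen to the carbamate with its chlorophenyl group. On the other partner, O8 is bonded to N6, and N6 stands between two carbonyl groups.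

Two questions to keep in view. How long are the two bonds to H3 at the saddle point? And what about the neighbours? C9-C3 is drawn single on both sides of the arrow, C5-C9 is drawn double on both sides, and N6-O8 is drawn single on both sides. Do their lengths stay put anyway?

For reference, the substrate has C3-H3 at 1.09 Å in the path's first minimum, and the phthalimide side has H3-O8 measuring 0.98 Å at the product end of the path. The saddle point shows 1.37 Å for H3-O8 and 1.24 Å for C3-H3 at the transition state.

Next, the oxygen side. The partner's nitrogen and oxygen show N6-O8 of length 1.25 Å at the start of the path, N6-O8 measuring 1.31 Å in the transition structure and N6-O8 measuring 1.36 Å in the path's last minimum.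

On the ring side, the bond next to the reacting carbon shows a C9-C3 separation of 1.50 Å at the reactant end, C9-C3 measuring 1.48 Å in the transition structure and C9-C3 measuring 1.39 Å at the path's product end. One bond further round the ring, the calculation returns a C5-C9 separation of 1.33 Å at the reactant end of the path, C5-C9 measuring 1.33 Å at the saddle point and C5-C9 measuring 1.38 Å at the product end of the path.

Back to the opening question, the cost. Here, counting starts at the two partners' complex, in gas-phase free energy (low modes after Grimme, 1 atm and 298 K).

OrbMol v2 (a neural network potential) gave the energies and coordinates. The potential stands in for ωB97M-V/def2-TZVPD. A small network taught on like steps at the potential's target DFT level adjusted the electronic energies and left the geometries unchanged.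

This hydrogen transfer has a barrier of 14.4 kcal/mol. The barrier starts from a single arrangement and conformer of the partners, and a lower one is not ruled out.

And how do the two sides compare? The step carries a -7.3 kcal/mol reaction energy, from one end of the path to the other, where the products lie together as one complex. Not drawn is a hydrogen bond at the end, from the former H3 to a carbonyl oxygen (four bonds from C9). The correction enters the electronic energy only, and the thermal terms are the potential's own.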